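What can be read off the drawing alone? The reactant `C[CH2:4][C:9](N)(N)[NH:3][OH:7]` has a central carbon, C9, that bears two amino groups, the ethyl group through its methylene carbon C4, and the nitrogen N3. N3 carries one hydrogen and the hydroxyl oxygen O7. In the product `C[CH2:4][NH:3][C:9](N)(N)[OH:7]` the ethyl group sits on N3 and the hydroxyl group sits on C9, while the two amino groups stay where they were. Four bonds are involved. C9-C4 breaks and N3-O7 breaks. C4-N3 forms and C9-O7 forms. The four reacting atoms make a ring of four atoms at the transition state, and the two groups change places across the bond between C9 and N3, which itself is kept.

What would somebody say who had only these drawings? The forecaster reasoned that the ethyl group would migrate to a nitrogen that is giving up its oxygen. It thought that a bare hydroxyl group is a poor leaving group, so the barrier should stay well above that of an easy shift. The forecaster argued that the two amino groups would stabilise the carbon left behind, and that this help should ease the loosening of the ethyl group. The nitrogen-oxygen bond was expected to stretch ahead of the arrival of C4 at N3. The forecaster pictured the freed oxygen swinging round to C9 only once the migration would be essentially done. From this it expected one transition state, central in the transfer, on a path with two recognisable stages.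

A sceptic needs conventions before any number is admitted. For the energies, what follows is electronic energy at B3LYP-D3(BJ)/def2-SVP in the gas phase wherever nothing else is named, with each barrier counted from the minimum at the reactant end of the path. For the bonds, bond orders are Wiberg bond orders in the IAO basis.

Where do the four atoms stand at the start of the stretch? In the calculation, 2% into the stretch of the path in which the bonds change, the electronic energy at B3LYP-D3(BJ)/def2-SVP in the gas phase stands at 30.0 kcal/mol above the minimum at the reactant end of the path; C4-N3 is 2.38 Å long (bond order 0.03), C9-O7 is 2.51 Å long (0.01), C9-C4 is 1.80 Å long (0.83), N3-O7 is 1.63 Å long (0.90).

How high is the top of the path? The climb comes out as a barrier of 64.3 kcal/mol in electronic energy above the minimum at the reactant end of the path at B3LYP-D3(BJ)/def2-SVP in the gas phase. A second functional on the same geometry returns a barrier of 70.9 kcal/mol in electronic energy above the minimum at the reactant end of the path at ωB97M-V/def2-TZVP//B3LYP-D3(BJ)/def2-SVP in the gas phase. On the height, the blind forecast of 32.0 kcal/mol for the barrier in electronic energy above the minimum at the reactant end of the path at B3LYP-D3(BJ)/def2-SVP in the gas phase came out 32.3 kcal/mol too low.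

Where on the path does that top lie? The computed answer is that the transition state lies at 26% of the stretch of the path in which the bonds change. The blind forecast that the transition state would be central holds: judged by how far the bond changes have come, the transition state is central.

Which bonds have moved by then, and which one is still waiting? Of the two breaking bonds, along the path C9-C4 and N3-O7 change together. For the oxygen's new bond, along the path C9-O7 lags behind N3-O7, and along the path C9-O7 lags behind C4-N3. As to the breaking nitrogen-oxygen bond against the arriving ethyl group: the blind forecast that N3-O7 would change before C4-N3 along the path stays open: the calculation does not settle it.

How is the path as a whole built, then? Regarding its shape, the forecast that the path would run in two stages holds: the path runs in two stages through a single transition state, with no minimum between them.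

What remains to be checked is the product end, where the thing to look at is the oxygen and its distance to C9. There, 99% into the stretch of the path in which the bonds change, the electronic energy at B3LYP-D3(BJ)/def2-SVP in the gas phase stands at 16.2 kcal/mol below the minimum at the reactant end of the path; C4-N3 is 1.47 Å long (bond order 0.99), C9-O7 is 1.68 Å long (0.73), C9-C4 is 2.52 Å long (0.00), N3-O7 is 2.34 Å long (0.04).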